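Four bonds change in `CC(=O)O[C@H:7]1[CH2:9][C:1](c2ccccc2)=[N:6]1>>CC(=O)O/[CH:7]=[N:6]\[C:1](c1ccccc1)=[CH2:9]`: C9-C7, C9-C1, N6-C7 and C1-N6. C9-C7 breaks. C9-C1 rises to a double bond. N6-C7 rises to a double bond. C1-N6 drops to a single bond. The ring of the drawn reactant holds four atoms, C7, C9, C1 and N6, with the acetoxy group on C7 and the phenyl group on C1. In the drawn product the same atoms stand in an open chain that runs C9, C1, N6, C7, with a methylene end at C9. The step drawn here, read from left to right, is a four-electron ring opening of a 1-azetine.

The saddle point and the minima on both sides were optimised at B3LYP-D3(BJ)/def2-SVP, and each further level in this text is a single point on those geometries. How high is the barrier at the level of the geometry, and what is the reaction energy there? Energies are given in electronic energy at B3LYP-D3(BJ)/def2-SVP in the gas phase, unless something else is named, and a barrier is counted from the reactant at its lowest located minimum. For the opening of the ring, the calculation gives a barrier of 39.9 kcal/mol in electronic energy above the reactant at its lowest located minimum at B3LYP-D3(BJ)/def2-SVP in the gas phase. Reactant and product are linked by a -5.5 kcal/mol reaction energy in electronic energy between the separate, relaxed molecules of the two sides at B3LYP-D3(BJ)/def2-SVP in the gas phase.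

What does another level make of the same geometries? Begin with the pair of levels that share one functional and differ in basis set. The step now has a barrier of 44.7 kcal/mol in electronic energy above the reactant at its lowest located minimum at M06-2X/6-31G(d)//B3LYP-D3(BJ)/def2-SVP in the gas phase. Reactant and product are linked by a -0.7 kcal/mol reaction energy in electronic energy between the separate, relaxed molecules of the two sides at M06-2X/6-31G(d)//B3LYP-D3(BJ)/def2-SVP in the gas phase. As for the shift, in electronic energy in the gas phase, the change from B3LYP-D3(BJ)/def2-SVP to M06-2X/6-31G(d)//B3LYP-D3(BJ)/def2-SVP raises the barrier, counted from the reactant at its lowest located minimum, by 4.7 kcal/mol.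

And the second basis set? Here, on the same geometries, the calculation yields a barrier of 43.5 kcal/mol in electronic energy above the reactant at its lowest located minimum at M06-2X/def2-TZVP//B3LYP-D3(BJ)/def2-SVP in the gas phase. Between the two sides stands a -1.9 kcal/mol reaction energy in electronic energy between the separate, relaxed molecules of the two sides at M06-2X/def2-TZVP//B3LYP-D3(BJ)/def2-SVP in the gas phase. In electronic energy in the gas phase, the change from B3LYP-D3(BJ)/def2-SVP to M06-2X/def2-TZVP//B3LYP-D3(BJ)/def2-SVP raises the barrier, counted from the reactant at its lowest located minimum, by 3.5 kcal/mol.

Now a further functional. What barrier belongs to it? The ring opening has a barrier of 43.2 kcal/mol in electronic energy above the reactant at its lowest located minimum at PBE0-D3(BJ)/def2-SVP//B3LYP-D3(BJ)/def2-SVP in the gas phase. The two sides are linked by a -0.4 kcal/mol reaction energy in electronic energy between the separate, relaxed molecules of the two sides at PBE0-D3(BJ)/def2-SVP//B3LYP-D3(BJ)/def2-SVP in the gas phase. In electronic energy in the gas phase, the change from B3LYP-D3(BJ)/def2-SVP to PBE0-D3(BJ)/def2-SVP//B3LYP-D3(BJ)/def2-SVP raises the barrier, counted from the reactant at its lowest located minimum, by 3.3 kcal/mol.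

Two levels remain, and they share one basis set. What does the first of them give? On the same geometries the step has a barrier of 43.7 kcal/mol in electronic energy above the reactant at its lowest located minimum at ωB97M-V/def2-TZVP//B3LYP-D3(BJ)/def2-SVP in the gas phase. Reactant and product are linked by a 0.2 kcal/mol reaction energy in electronic energy between the separate, relaxed molecules of the two sides at ωB97M-V/def2-TZVP//B3LYP-D3(BJ)/def2-SVP in the gas phase. In electronic energy in the gas phase, the change from B3LYP-D3(BJ)/def2-SVP to ωB97M-V/def2-TZVP//B3LYP-D3(BJ)/def2-SVP raises the barrier, counted from the reactant at its lowest located minimum, by 3.8 kcal/mol.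

The last question concerns the second of them. On those geometries the calculation comes to a barrier of 44.8 kcal/mol in electronic energy above the reactant at its lowest located minimum at ωB97X-D/def2-TZVP//B3LYP-D3(BJ)/def2-SVP in the gas phase. Between the two sides stands a 0.4 kcal/mol reaction energy in electronic energy between the separate, relaxed molecules of the two sides at ωB97X-D/def2-TZVP//B3LYP-D3(BJ)/def2-SVP in the gas phase. In electronic energy in the gas phase, the change from B3LYP-D3(BJ)/def2-SVP to ωB97X-D/def2-TZVP//B3LYP-D3(BJ)/def2-SVP raises the barrier, counted from the reactant at its lowest located minimum, by 4.9 kcal/mol.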